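`[H]/N=C(\N)[CH:3](/[N:9]=[N:8]/[H])[OH:6]`

I start with the bonds. N9-H3 forms. N8-H6 forms. C3-H3 breaks. O6-H6 breaks. That makes two hydrogens that change their partner within one molecule.

The reactant is `[H]/N=C(\N)[CH:3](/[N:9]=[N:8]/[H])[OH:6]`. C3 carries H3, the hydroxyl oxygen O6 with H6 on it, the nitrogen N9, and the amidine carbon. N9 is drawn with a double bond to N8, and N8 carries a hydrogen of its own. The product is `[H]/N=C(\N)[C:3]([NH:9][NH2:8])=[O:6]`. There C3 has a double bond to O6, and N9 and N8 are joined by a single bond. I write the rest down. C3-O6 rises to a double bond. N9-N8 drops to a single bond. The amidine group is drawn the same on both sides, and I leave it alone.

Now I trace the atoms that take part. H6 goes from O6 to N8. H3 goes from C3 to N9. The reacting atoms form a ring of six atoms at the transition state.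

My questions are these. Do the two hydrogens move in one stage? Which of them changes place before the other? Where on the path does the transition state lie? How high is the barrier?

I need conventions before I look at anything. For the bonds, bond orders are Wiberg bond orders in the IAO basis and charges are IAO charges. For the energies, unless something else is named, an energy here is an electronic energy at B3LYP-D3(BJ)/def2-SVP in the gas phase, and a barrier is counted from the minimum at the reactant end of the path.

I begin near the reactant end and look at both hydrogens. I want to see where H6 stands between O6 and N8, and whether H3 still sits on C3. 24% into the stretch of the path in which the bonds change, the electronic energy at B3LYP-D3(BJ)/def2-SVP in the gas phase stands at 23.4 kcal/mol above the minimum at the reactant end of the path; N9-H3 is 1.93 Å long (bond order 0.04), N8-H6 is 1.17 Å long (0.58), C3-H3 is 1.12 Å long (0.82), O6-H6 is 1.42 Å long (0.30).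

That raises the question of sequence. I take the pair that belongs to different hydrogens. The calculation finds that along the path C3-H3 lags behind O6-H6. The same question for the two new bonds: along the path N8-H6 changes before N9-H3. And for the two bonds of H3, along the path C3-H3 and N9-H3 change together. As to the number of stages, along the path the bonds change in one stage.

Next I ask where the top of the path is. In the computed path the transition state comes at 70% of the stretch of the path in which the bonds change. By the measure of the bonds, judged by how far the bond changes have come, the transition state is late.

Now the height. The path's own top gives a 30.4 kcal/mol barrier in electronic energy above the minimum at the reactant end of the path at B3LYP-D3(BJ)/def2-SVP in the gas phase. A single-point energy on the same geometries gives a 35.1 kcal/mol barrier in electronic energy above the minimum at the reactant end of the path at ωB97M-V/def2-TZVP//B3LYP-D3(BJ)/def2-SVP in the gas phase.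

What is left is the product end. There I look at H3 again. How long is its bond to N9, and what remains of its bond to C3? I also check H6 against N8 and O6, and the energy at that place. 95% into the stretch of the path in which the bonds change, the electronic energy at B3LYP-D3(BJ)/def2-SVP in the gas phase stands at 9.3 kcal/mol above the minimum at the reactant end of the path; N9-H3 is 1.12 Å long (bond order 0.76), N8-H6 is 1.02 Å long (0.87), C3-H3 is 1.59 Å long (0.09), O6-H6 is 2.03 Å long (0.04).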